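`CC[C:7](CC(F)(F)F)([CH2:9]C)[S@:2](C)=[O:1]>>CC/[C:7](CC(F)(F)F)=[CH:9]\C.C[S:2][OH:1]`

`CC[C:7](CC(=O)C(F)(F)F)([CH2:9]C)[S@:2](C)=[O:1]>>CC/[C:7](CC(=O)C(F)(F)F)=[CH:9]\C.C[S:2][OH:1]`

As drawn, from left to right, either reaction is a sulfoxide syn elimination.

What stays the same in both reactions is the sulfoxide and the quaternary carbon that bears it. Sulfur S2 carries a methyl group and the oxygen O1, and it is bonded to C7. Besides S2, C7 holds two ethyl groups and a side chain. The methylene carbon of one ethyl group is C9, and this carbon bears the hydrogen H9.

The trifluoromethyl member and the trifluoroacetyl member change the same bonds. H9 passes from C9 to O1, which means that H9-C9 breaks and H9-O1 forms. C7-S2 breaks in the same step, S2-O1 drops to a single bond, and C9-C7 rises to a double bond.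

The one group that is changed stands on the side chain of C7. That chain starts with a methylene carbon in both molecules. In the trifluoromethyl member, this methylene carries a trifluoromethyl group. In the trifluoroacetyl member, it carries a trifluoroacetyl group, a carbonyl carbon bonded to a trifluoromethyl group. Either group is therefore further off than the neighbours of the reacting atoms: it is attached to the methylene, and the methylene is attached to C7.

Each reaction gives two products. One is an alkene with its double bond between C7 and C9, where C9 keeps its methyl group and C7 keeps the other ethyl group and the side chain. The other, identical for both members, is methanesulfenic acid, in which S2 bears the methyl group and O1, and O1 bears the former H9.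

At 1.0 kcal/mol or less a gap counts as too close to call; the geometries come from B3LYP-D3(BJ)/def2-SVP for both levels; electronic energy and the gas phase apply to every barrier here; the zero of both barriers is the reactant at its lowest located minimum.

For the trifluoromethyl member the barrier at M06-2X/def2-TZVP is 31.3 kcal/mol, for the trifluoroacetyl member it is 34.3 kcal/mol: the two lie 3.0 kcal/mol apart, and the trifluoromethyl member has the lower barrier.

At ωB97M-V/def2-TZVP, the trifluoromethyl member has a barrier of 32.2 kcal/mol and the trifluoroacetyl member one of 35.8 kcal/mol; between the two lies a gap of 3.6 kcal/mol, the trifluoromethyl member being the lower.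

Between M06-2X/def2-TZVP and ωB97M-V/def2-TZVP the two barriers move by +0.9 kcal/mol (the trifluoromethyl member) and +1.5 kcal/mol (the trifluoroacetyl member); with its sign, as the trifluoroacetyl member's barrier less the trifluoromethyl member's, the gap reads +3.0 kcal/mol and then +3.6 kcal/mol: a move of 0.6 kcal/mol.

For the 71 pairs counted in this class, which 85 reactions make up, a gap moves by 0.2 kcal/mol in the median where a barrier moves by 1.5 kcal/mol (sizes alone), and by 0.4 kcal/mol or less in eight pairs of ten; the order that is called at M06-2X/def2-TZVP, in 45 pairs, stands at ωB97M-V/def2-TZVP in 43, is turned round in none and is too close to call in 2; this pair is one of those counted.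

If a further pair of this class is in question, the gap at ωB97M-V/def2-TZVP is usually found within 0.4 kcal/mol of the gap at M06-2X/def2-TZVP; a single barrier is another matter: its median move, 1.5 kcal/mol, is at least twice the gap's, 0.2 kcal/mol; these numbers are on the change of level alone, not on how true either level is.

This pair's own move of the gap, 0.6 kcal/mol, lies beyond the 0.4 kcal/mol that covers eight cases of ten; the trifluoromethyl member has the lower barrier at M06-2X/def2-TZVP and at ωB97M-V/def2-TZVP alike: the order holds.

How often such an estimate holds was counted on some computed cases of the class; for further cases it may hold less often.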